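The structures in `C[C:2]#[N+:4][CH2-:8].CC/[CH:9]=[CH:7]/C=O>>CC[C@H:9]1[CH2:8][N:4]=[C:2](C)[C@@H:7]1C=O` place one carbon substituent on each of three reacting carbons. In the nitrile ylide, a methyl group sits on C2, and C2 is joined by a triple bond to N4. N4 is joined by a single bond to C8, a methylene end with two hydrogens. As drawn, the formal charges stand on this chain: plus on N4, minus on C8. In the enal, C7 and C9 are the two carbons of the double bond. C7 carries one hydrogen and the aldehyde group, and C9 carries one hydrogen and the ethyl group.

The product shows how the ends of the two partners pair up: C8 is bonded to C9, and C2 is bonded to C7. The methylene carbon thus stands next to the carbon with the ethyl group, and the carbon with the methyl group stands next to the carbon with the aldehyde group. Going round the product from N4, the ring runs through C2, C7, C9 and C8 and back to N4: five atoms, one of them nitrogen. C2-C7 and C8-C9 form in the same step, and C7-C9 drops to a single bond. The triple bond of the ylide appears as the ring double bond of the product, and neither formal charge remains. The three substituents stay on their carbons, and C7 and C9 are drawn as stereocentres in the product. In the transition state that joins these two ends, the aldehyde's carbonyl group is s-trans to the reacting C7-C9 double bond.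

No structure was relaxed in a solvent: each number there rests on single points at the gas-phase geometries and is set against the gas phase; energies are electronic, at B3LYP-D3(BJ)/def2-SVP, the barrier counted from the complex of the two partners; 0.5 kcal/mol or less counts as about the same. The calculation gives this step a barrier of 4.0 kcal/mol in the gas phase. Acetonitrile lowers the barrier by 0.9 kcal/mol in the conductor-like model and lowers it by 0.4 kcal/mol in SMD: the second counts as about the same as in the gas phase. N4 ends as the ring nitrogen of the product, bonded to C8 by a single bond and to C2 by a double bond. Toluene lowers the barrier by 0.5 kcal/mol in the conductor-like model and lowers it by 0.1 kcal/mol in SMD: both count as about the same as in the gas phase. Acetonitrile and toluene leave the barrier about where the other does, 0.4 kcal/mol apart, both in the conductor-like model. Charges are IAO charges. The labelled atoms are C2, N4 and C8 of the nitrile ylide and C7 and C9 of the enal; at them C2-C7 and C8-C9 form and C7-C9 drops to a single bond. The labelled atoms bear 0.12 e more charge, whatever its sign, at the transition state than at the reactant end of the path. Of every 100 steps computed alike whose labelled atoms bear over 0.10 e more charge, signs aside, at the transition state, acetonitrile in the conductor-like model lowers the barrier in 64, leaves it about the same in 20 and raises it in 16: this step is one of the 64 with the lower barrier; in SMD acetonitrile leaves this step's barrier about the same.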